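`CC[C:3](CC)([CH2:4]C(C)=O)[S@:1](C)=[O:6]>>CC[C:3](CC)=[CH:4]C(C)=O.C[S:1][OH:6]`

`CC[C:3](CC)([CH2:4]C#N)[S@@:1](C)=[O:6]>>CC[C:3](CC)=[CH:4]C#N.C[S:1][OH:6]`

The two reactions drawn here belong to one class: read from left to right, each is a sulfoxide syn elimination.

Both reactions share one reacting core. S1 is the sulfur of a methyl sulfoxide, bonded to a methyl group, to O6 and to C3. C3 is a quaternary carbon that bears two ethyl groups, S1 and C4, and C4 is a methylene carbon with H4 as one of its two hydrogens. In each reaction O6 takes up H4 from C4: H4-O6 forms, H4-C4 breaks, and C3-S1 breaks in the same step, while C4-C3 rises to a double bond and S1-O6 drops to a single bond. The one group that is changed stands on C4, directly on a reacting atom. The acetyl member has an acetyl group there, attached through its carbonyl carbon, and the cyano member has a cyano group, attached through its nitrile carbon. None of the bonds within this group is drawn as forming or breaking. Each reaction gives two products. One is methanesulfenic acid, common to both, in which S1 retains its methyl group and is bonded to O6, which now carries the former H4. The other is an alkene with two ethyl groups on C3 and, on C4, one hydrogen and the changed group: an unsaturated ketone from the acetyl member, an unsaturated nitrile from the cyano member.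

The level B3LYP-D3(BJ)/def2-SVP and the gas phase apply to every barrier here; the two barriers have the same kind of zero: the reactant at its lowest located minimum; two barriers that lie 1.0 kcal/mol or less apart count as too close to call; both kinds of energy are computed on one set of geometries, optimised at B3LYP-D3(BJ)/def2-SVP, with the harmonic frequencies from there; the free energies are for 298.15 K, each molecule taken as an ideal gas at 1 atm.

The barriers in electronic energy are 14.1 kcal/mol for the acetyl member and 15.9 kcal/mol for the cyano member; the acetyl member's is the lower by 1.8 kcal/mol.

The acetyl member's barrier stands at 10.0 kcal/mol and the cyano member's at 11.9 kcal/mol in free energy; the gap is 1.9 kcal/mol, and the lower barrier is the acetyl member's.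

Between electronic energy and free energy the two barriers move by -4.1 kcal/mol (the acetyl member) and -4.0 kcal/mol (the cyano member); the cyano member's barrier less the acetyl member's makes a gap of +1.8 kcal/mol before the change and of +1.9 kcal/mol after, a move of 0.1 kcal/mol.

Among 71 counted pairs that 85 reactions of the class form, the sizes of the moves have these medians: 4.3 kcal/mol for a barrier, 0.6 kcal/mol for a gap; for eight of ten gaps the move is 1.4 kcal/mol or less; the order that is called in electronic energy, in 41 pairs, stands in free energy in 33, is turned round in none and is too close to call in 8; the class's count takes in this pair too.

Should a further pair of this class come up, the gap in free energy is estimated as the gap in electronic energy, plus or minus 1.4 kcal/mol in eight cases of ten; a single barrier is another matter: its median move, 4.3 kcal/mol, is at least twice the gap's, 0.6 kcal/mol; the 1.4 kcal/mol comes from the spread of the gaps' moves and says nothing of the error of the harmonic treatment.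

For this pair the gap's move is 0.1 kcal/mol: within the 1.4 kcal/mol that covers eight cases of ten; and the order stands: the lower barrier is the acetyl member's in electronic energy and in free energy.

How often such an estimate holds was counted on some computed cases of the class; for further cases it may hold less often.

The electronic barriers are better taken from ωB97M-V/def2-TZVP, which on the same geometries gives 23.3 kcal/mol for the acetyl member and 25.9 kcal/mol for the cyano member.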